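`C/[C:1](N)=[N:5]\[CH:2]=[C:8](/C)N`

The ring of atoms in which the bonds change is C1, N5, C2 and C8, four atoms at the saddle point of `C/[C:1](N)=[N:5]\[CH:2]=[C:8](/C)N>>C[C:1]1(N)[N:5]=[CH:2][C:8]1(C)N`. The bonds that change in this step: a carbon-carbon bond forms, a carbon-nitrogen single bond becomes a double bond, a carbon-carbon double bond becomes a single bond and a carbon-nitrogen double bond becomes a single bond; the members of its class, steps that start from one molecule, drawn from a public data set and recomputed here, share this pattern. For the class it counts which bonds change and which of them share an atom, nothing else in the molecule; no member has more than 10 non-hydrogen atoms.

What is the starting molecule? It is one neutral open chain running C1, N5, C2, C8. Its two double bonds, C1-N5 and C2-C8, share no atom, and the single bond N5-C2 links them.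

What sits at the reacting atoms? C1 carries a methyl group and an amino group, and C8 carries a methyl group and an amino group of its own. C2 carries one hydrogen. N5 carries neither hydrogen nor any other group.

Which bonds change? The two ends of the chain, C1 and C8, are joined: C1-C8 forms. C2-N5 rises to a double bond. C8-C2 drops to a single bond, and C1-N5 drops to a single bond.

What is new in the product? It has a ring, closed by C1-C8, whose one double bond lies between N5 and C2. C1 and C8 are now neighbouring saturated ring carbons, each with four single bonds: to its methyl group, to its amino group and to two ring atoms.

One level throughout, B3LYP-D3(BJ)/def2-SVP, gas phase, geometries and harmonic frequencies included; in this class one molecule passes through the saddle point; each barrier is taken from the minimum at the reactant end of the path. The zero-point energy is the vibrational energy left at absolute zero; the saddle point's share less the starting point's is added to the electronic barrier. In electronic energy the barrier is 41.0 kcal/mol, with zero-point energy 39.6 kcal/mol: this step's correction comes to -1.4 kcal/mol. Counted over 190 of the class's steps, the correction has a median of -0.9 kcal/mol; the middle four fifths reach from -1.7 kcal/mol to -0.4 kcal/mol; the step told here lies inside that range. For a further step of the class: its electronic barrier less 0.9 kcal/mol, margin 0.8 kcal/mol: enough in at least four of five counted steps. The rule's answer for this step is 40.1 kcal/mol, the calculated barrier 39.6 kcal/mol; they part by 0.5 kcal/mol: inside the margin.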